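`CCC(=O)c1cc[n:8]cc1.C[C:6]1(C(F)(F)F)[O:5][O:2]1`

The bonds N8-O5, O5-O2 and O5-C6 are the ones to be made and broken in the reaction `CCC(=O)c1cc[n:8]cc1.C[C:6]1(C(F)(F)F)[O:5][O:2]1>>CCC(=O)c1cc[n+:8]([O-:5])cc1.C[C:6](C(F)(F)F)=[O:2]`. As drawn, from left to right, this step is an oxidation of a pyridine at nitrogen to its N-oxide by a dioxirane. The pyridine `CCC(=O)c1cc[n:8]cc1` has a six-membered ring of five carbons and N8. The ring carbon opposite N8 carries a propanoyl group, a carbonyl carbon with an ethyl group on it. N8 is joined to two ring carbons, each of which bears a hydrogen, and N8 has no substituent outside the ring. The dioxirane `C[C:6]1(C(F)(F)F)[O:5][O:2]1` is a three-membered ring of C6, O5 and O2, and the peroxide link O5-O2 forms one of its sides. C6 has four neighbours: O5, O2, the carbon of a methyl group and the carbon of a trifluoromethyl group. Neither reactant carries a formal charge as drawn. One bond forms in this step, N8-O5, and two break, O5-O2 and O5-C6, which opens the three-membered ring. O5 starts with two bonds, to O2 and to C6, and ends with one, to N8. O2 keeps C6 as its neighbour, and O2-C6 rises to a double bond. New in the product `CCC(=O)c1cc[n+:8]([O-:5])cc1` is the N8-O5 bond, with a formal positive charge on N8 and a formal negative charge on O5. The second product `C[C:6](=[O:2])C(F)(F)F` is a ketone, with C6 as its carbonyl carbon and O2 as its carbonyl oxygen. The class here is one where two molecules meet at the saddle point; the barriers stand above the separated molecules, and B3LYP-D3(BJ)/def2-SVP supplied energies, geometries and harmonic frequencies, for ideal gases at 298.15 K, 1 atm each. From electronic to Gibbs free energy a barrier adds three changes: zero-point energy, thermal enthalpy, and entropy times minus the temperature. This step's barrier: 4.0 kcal/mol in electronic energy, 16.5 kcal/mol in free energy; the correction is +12.5 kcal/mol. At the saddle point the two partners travel and tumble as one body; the free motion that is lost shows in the entropy term, +12.1 kcal/mol by itself. With 33 of the class's steps counted the median correction is +11.9 kcal/mol; four in five range from +9.9 kcal/mol to +12.5 kcal/mol; the step told here lies at the upper end of that range. On a further step of the class add 11.9 kcal/mol to the electronic barrier and keep a margin of 2.0 kcal/mol: that held in at least four of five counted steps. The rule's answer for this step is 15.9 kcal/mol, the calculated barrier 16.5 kcal/mol; they part by 0.6 kcal/mol: inside the margin.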